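In `N#Cc1cccc([C:4]#[C:3][CH2:8][B:6]2OCCO2)c1.[CH2:9]=[O:1]>>N#Cc1cccc([C:4](=[C:3]=[CH2:8])[CH2:9][O:1][B:6]2OCCO2)c1` I must make C4-C9 and B6-O1, and I must break C8-B6. The step drawn here, read from left to right, is a propargylboration of an aldehyde, in which the far end of the triple bond takes the carbonyl carbon over a ring of six. Partner A is `N#Cc1cccc([C:4]#[C:3][CH2:8][B:6]2OCCO2)c1`, which bears C3, C4, B6 and C8, and partner B is `[CH2:9]=[O:1]`, which bears O1 and C9.

Now the neighbours. C4 carries the benzene ring with its cyano group. B6 sits in a five-membered ring with two oxygens. C8 is the methylene carbon between C3 and B6. C9 is the carbonyl carbon, and O1 is its oxygen.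

The drawing asks for more than those three bonds. C3-C8 rises to a double bond. O1-C9 drops to a single bond. C4-C3 ends as a double bond. I trace the ring of reacting atoms: C4, C3, C8, B6, O1, C9, and back to C4.

Two questions are open. Do these changes come in one go or in sequence? Which way does electron density pass between the partners?

I go straight to the saddle point. It has a single imaginary frequency of 249i cm-1. The optimised structure has C4-C9 at 2.19 Å and B6-O1 at 1.53 Å and C8-B6 at 1.76 Å at the transition state. Distances alone leave me short, so I turn to bond orders. Here by bond order is meant the Wiberg bond order in the IAO basis, by charge the IAO charge, at B3LYP-D3(BJ)/def2-SVP. B6-O1 has covered 64% of the way to its product bond order at the transition state. C4-C9 has covered 30% of the way to its product bond order, and C8-B6 has covered 31% of the way to its product bond order.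

I take the sequence next. Along the path B6-O1 changes before C4-C9, and along the path C4-C9 and C8-B6 change together. Along the path the bonds change in one stage. That settles my first question.

Where does the saddle point lie between the two ends? On average the three forming and breaking bonds stand at 42% of their change in bond order at the transition state, and this is a central transition state.

On to the electrons. Which frontier gap is the narrower one? The gap from the HOMO of partner B to the LUMO of partner A at B3LYP-D3(BJ)/def2-SVP, 5.7 eV, is larger than the gap from the HOMO of partner A to the LUMO of partner B at B3LYP-D3(BJ)/def2-SVP, 5.3 eV. And the charge itself? In the calculation, partner B has given up 0.10 e of charge at the transition state, and partner A has taken up 0.10 e of charge at the transition state.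

Now I want the height of the step. What follows is electronic energy at PBE0-D3(BJ)/def2-TZVP on geometries from B3LYP-D3(BJ)/def2-SVP in the gas phase, with each barrier counted from the complex of the two partners, wherever nothing else is named. The calculation gives a 6.6 kcal/mol barrier in electronic energy above the complex of the two partners at PBE0-D3(BJ)/def2-TZVP//B3LYP-D3(BJ)/def2-SVP in the gas phase. Where does the step end? It ends at a -40.0 kcal/mol reaction energy in electronic energy between the minima at the two ends of the path at PBE0-D3(BJ)/def2-TZVP//B3LYP-D3(BJ)/def2-SVP in the gas phase.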